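The question is which bonds change in the step `O=C1CC[N+:8](=[CH2:2])[N-:9]1.CCO[C:6]#[CH:7]>>CCO[C:6]1=[CH:7][N:9]2C(=O)CC[N:8]2[CH2:2]1`, how high its barrier comes out, and what that says for a further step of its class.

As drawn, from left to right, this step is a 1,3-dipolar cycloaddition of an azomethine imine to an alkyne.

Two bonds have to be made, C2-C6 and N9-C7, and no bond breaks outright. C2-N8 drops to a single bond, and C6-C7 drops to a double bond. The azomethine imine is a five-membered ring of N8, N9, a carbonyl carbon and two methylene carbons. N8 bears the formal positive charge and the exocyclic methylene carbon C2. N9 bears the formal negative charge and is bonded to the carbonyl carbon. The alkyne is ethoxyacetylene: C6 carries the ethoxy group through its oxygen, and C7 is the terminal carbon with one hydrogen. In the product neither nitrogen has a formal charge, and C2, C6, C7, N9 and N8 make up a second five-membered ring that shares N8 and N9 with the first.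

The level is B3LYP-D3(BJ)/def2-SVP throughout, and the kind of energy is electronic; a solvent model enters by single points alone, on the geometries optimised in the gas phase; every barrier is taken from the separated molecules. For this step the calculation gives a barrier of 6.1 kcal/mol in the gas phase and of 11.8 kcal/mol in a conductor-like polarizable continuum model of acetonitrile, a shift of +5.7 kcal/mol with the change of medium. Taking the 187 counted steps of the class together, the median shift of the barrier is +3.1 kcal/mol; eight of ten lie between +1.7 kcal/mol and +5.7 kcal/mol; this step belongs to those counted and lies at the upper edge of that span. Turning to a further step of this class, the barrier in the gas phase plus 3.1 kcal/mol serves as the estimate of the one in the conductor-like model of acetonitrile, in most cases within 2.6 kcal/mol, the span's greatest distance from the median; the margin is on the shift alone, not on how true the continuum model is; at 2.6 kcal/mol the margin is over half of the median's 3.1 kcal/mol: the rule says which way the barrier shifts rather than how far. Taking this step as the case, 6.1 kcal/mol plus 3.1 kcal/mol is 9.2 kcal/mol, while the conductor-like model of acetonitrile gives 11.8 kcal/mol; the gap, 2.6 kcal/mol, lies inside the margin; with nothing added the gap would be 5.7 kcal/mol.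

How often such an estimate holds was counted on some computed cases of the class; for further cases it may hold less often.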